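I start with what the forecaster could see: the drawn structures, the bonds that change, the level and the medium. It could see no number from the calculation, neither a length nor an energy. So I begin where it began. The reaction as drawn is `[CH:8]#[N+:3][O-:4].O=C(OCc1ccccc1)[CH:5]=[CH2:7]>>O=C(OCc1ccccc1)[C@@H:5]1[CH:8]=[N:3][O:4][CH2:7]1`. The step drawn here, read from left to right, is a 1,3-dipolar cycloaddition of a nitrile oxide to an alkene. Partner A is `[CH:8]#[N+:3][O-:4]`, which bears N3, O4 and C8, and partner B is `[CH2:7]=[CH:5]C(=O)OCc1ccccc1`, which bears C5 and C7.

I read the atoms one by one. In partner A, C8 carries one hydrogen and is drawn triply bonded to N3. N3 bears the positive formal charge, and O4 bears the negative one. In partner B, C5 and C7 share the double bond. C5 carries the ester group, and C7 is the methylene end. Two bonds form, C8-C5 and O4-C7. C5, C8, N3, O4 and C7 then make a ring of five atoms. C5-C7 drops to a single bond. C8-N3 is drawn triple on the left and double on the right. That is all I can take from the drawing, so I turn to the forecaster's line of thought.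

The forecaster reasoned that the ester group would keep the alkene electron-poor and well matched to the dipole. It reasoned that the contact beside the ester group would cost something, but it judged that the barrier should stay accessible. The forecaster mistakenly thought the carbon end of the dipole would carry the larger donor coefficient, which in a nitrile oxide lies on the oxygen, and it expected C8-C5 to be the shorter contact. It reasoned that oxygen would be the harder, less polarizable end, and it expected O4-C7 to stay the longer contact. Both contacts should stay long beside finished bonds, and the forecaster concluded that the transition state should be early.

Now the calculation, one item at a time. I take the geometry to begin with. The optimised structure has a C8-C5 distance of 2.21 Å at the transition state. The forecast of 2.20 Å for C8-C5 is 0.01 Å shorter than the calculated value and counts as a hit. Next comes the oxygen end of the dipole. In the same structure I find an O4-C7 distance of 2.21 Å. On this contact, the forecast of 2.40 Å for O4-C7 is 0.19 Å longer than the calculated value. For scale, I look at the finished ring, which has a C8-C5 distance of 1.52 Å at the product end of the path and an O4-C7 distance of 1.45 Å.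

Distances alone leave me short, so I need a second measure. By bond order is meant the Wiberg bond order in the IAO basis, by charge the IAO charge, at B3LYP-D3(BJ)/def2-SVP. The new bonds stand at a C8-C5 bond order of 0.30 at the transition state and an O4-C7 bond order of 0.28. The three other bonds on the path carry a C8-N3 bond order of 2.16, a C5-C7 bond order of 1.57 and an N3-O4 bond order of 1.41. C8-C5 has made 31% of its change in bond order, and O4-C7 has made 30% of its change in bond order. The two forming bonds have made 30% of their change in bond order on average. The blind forecast that the transition state would be early holds: this is an early transition state. Along the path the bonds change in one stage.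

Charges are next, and I take the whole partners before any single atom. At the saddle point the calculation assigns a net charge of 0.01 e on partner A at the transition state and a net charge of -0.01 e on partner B at the transition state. Then I check the two atoms of the dipole that reach across. C8 has -0.18 e on C8 at the reactant end of the path and -0.11 e on C8 at the transition state. O4 has -0.36 e on O4 at the reactant end of the path and -0.29 e on O4 at the transition state.

I move on to the orbitals of the separate molecules. Partner A has the HOMO of partner A at -7.5 eV at B3LYP-D3(BJ)/def2-SVP and the LUMO of partner A at 0.3 eV at B3LYP-D3(BJ)/def2-SVP. Partner B has the HOMO of partner B at -7.0 eV at B3LYP-D3(BJ)/def2-SVP and the LUMO of partner B at -1.5 eV at B3LYP-D3(BJ)/def2-SVP. Pairing them across gives the comparison I want: the gap from the HOMO of partner A to the LUMO of partner B at B3LYP-D3(BJ)/def2-SVP, 6.1 eV, is smaller than the gap from the HOMO of partner B to the LUMO of partner A at B3LYP-D3(BJ)/def2-SVP, 7.3 eV.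

Energies remain, and I settle their terms before I use one. The level is ωB97M-V/def2-TZVP//B3LYP-D3(BJ)/def2-SVP in the gas phase and the energies are given in electronic energy, unless something else is named; a barrier is counted from the separated molecules. Each partner has to reach its shape at the saddle point, and that has a price. Partner A needs 20.0 kcal/mol of electronic energy to distort partner A into its transition-state shape at B3LYP-D3(BJ)/def2-SVP in the gas phase. Partner B needs 5.9 kcal/mol of electronic energy to distort partner B into its transition-state shape at B3LYP-D3(BJ)/def2-SVP in the gas phase. On the other side of the ledger stands an electronic interaction energy of -18.4 kcal/mol between the two distorted partners at the transition state at B3LYP-D3(BJ)/def2-SVP in the gas phase.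

I also want the whole step from end to end. The calculation arrives at a reaction energy of -46.5 kcal/mol in electronic energy between the separate, relaxed molecules of the two sides at ωB97M-V/def2-TZVP//B3LYP-D3(BJ)/def2-SVP in the gas phase.

Only the climb is left. One value for it is a 7.6 kcal/mol barrier in electronic energy above the separated molecules at B3LYP-D3(BJ)/def2-SVP in the gas phase. The value I commit to is an 11.3 kcal/mol barrier in electronic energy above the separated molecules at ωB97M-V/def2-TZVP//B3LYP-D3(BJ)/def2-SVP in the gas phase. The blind forecast of 12.0 kcal/mol for the barrier in electronic energy above the separated molecules at ωB97M-V/def2-TZVP//B3LYP-D3(BJ)/def2-SVP in the gas phase lies 0.7 kcal/mol over the calculated value and counts as a hit.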